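`COC(=O)Oc1cc(C)[n:8][c:9]([N:5]=[N+:1]=[N-:2])c1`

I start with the drawing. The six-membered ring carries three groups. The azide sits on C9, and C9 is bonded to the ring nitrogen N8. A methyl group sits on the other ring carbon beside N8. Opposite N8 stands a methyl carbonate group. The azide chain runs N5, then N1 with its formal plus charge, then N2 with its formal minus charge.

Here is the step as drawn: `COC(=O)Oc1cc(C)[n:8][c:9]([N:5]=[N+:1]=[N-:2])c1>>COC(=O)Oc1cc(C)[n:8]2[c:9](c1)[n:5][n:1][n:2]2`.

As drawn, from left to right, this step is an azide-tetrazole ring closure.

N2 is the end of the chain, and N8 is the ring atom beside C9. N8-N2 forms. The product has a five-membered ring fused to the six-membered ring, and the methyl carbonate group stays where it was.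

The saddle point and the minima on both sides were optimised at B3LYP-D3(BJ)/def2-SVP. Every other level is a single point on those structures. I have two questions. How high is the barrier to this closure? How far does that number differ from level to level?

I fix the terms before any number. Energies are given in electronic energy at B3LYP-D3(BJ)/def2-SVP in the gas phase and a barrier is counted from the reactant at its lowest located minimum, unless something else is named.

I begin at the level of the geometry. The saddle point comes with a 20.0 kcal/mol barrier in electronic energy above the reactant at its lowest located minimum at B3LYP-D3(BJ)/def2-SVP in the gas phase.

Now the other levels, one name at a time. I take the name closest to that one, and the climb comes out as a 20.9 kcal/mol barrier in electronic energy above the reactant at its lowest located minimum at B3LYP/def2-SVP//B3LYP-D3(BJ)/def2-SVP in the gas phase.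

Another basis set is next, and I read a 17.2 kcal/mol barrier in electronic energy above the reactant at its lowest located minimum at B3LYP-D3(BJ)/6-31G(d)//B3LYP-D3(BJ)/def2-SVP in the gas phase.

Now I leave that family of names, and the calculation has a 19.6 kcal/mol barrier in electronic energy above the reactant at its lowest located minimum at ωB97M-V/def2-TZVP//B3LYP-D3(BJ)/def2-SVP in the gas phase.

One name remains, and it carries a 20.4 kcal/mol barrier in electronic energy above the reactant at its lowest located minimum at ωB97X-D/6-311+G(d,p)//B3LYP-D3(BJ)/def2-SVP in the gas phase.

Now the reaction energies, in the same order. What separates the two ends of the step? The geometry's own level has a -0.1 kcal/mol reaction energy in electronic energy between the reactant and the product, each at its lowest located minimum at B3LYP-D3(BJ)/def2-SVP in the gas phase.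

The next name brings a 1.0 kcal/mol reaction energy in electronic energy between the reactant and the product, each at its lowest located minimum at B3LYP/def2-SVP//B3LYP-D3(BJ)/def2-SVP in the gas phase.

With the other basis set I find a -3.3 kcal/mol reaction energy in electronic energy between the reactant and the product, each at its lowest located minimum at B3LYP-D3(BJ)/6-31G(d)//B3LYP-D3(BJ)/def2-SVP in the gas phase.

The third single point yields a -5.3 kcal/mol reaction energy in electronic energy between the reactant and the product, each at its lowest located minimum at ωB97M-V/def2-TZVP//B3LYP-D3(BJ)/def2-SVP in the gas phase.

The last one yields a -4.3 kcal/mol reaction energy in electronic energy between the reactant and the product, each at its lowest located minimum at ωB97X-D/6-311+G(d,p)//B3LYP-D3(BJ)/def2-SVP in the gas phase.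

That leaves the second question. How far does each barrier stand from the one at the geometry's own level? I go through the levels once again, in the same order.

Set against B3LYP-D3(BJ)/def2-SVP, B3LYP/def2-SVP//B3LYP-D3(BJ)/def2-SVP moves the barrier, counted from the reactant at its lowest located minimum, by 0.9 kcal/mol: the two values count as about the same; both barriers are in electronic energy in the gas phase.

Next comes the other basis set: set against B3LYP-D3(BJ)/def2-SVP, B3LYP-D3(BJ)/6-31G(d)//B3LYP-D3(BJ)/def2-SVP lowers the barrier, counted from the reactant at its lowest located minimum, by 2.8 kcal/mol; both barriers are in electronic energy in the gas phase.

Then the third single point: set against B3LYP-D3(BJ)/def2-SVP, ωB97M-V/def2-TZVP//B3LYP-D3(BJ)/def2-SVP moves the barrier, counted from the reactant at its lowest located minimum, by 0.4 kcal/mol: the two values count as about the same; both barriers are in electronic energy in the gas phase.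

And the last: set against B3LYP-D3(BJ)/def2-SVP, ωB97X-D/6-311+G(d,p)//B3LYP-D3(BJ)/def2-SVP moves the barrier, counted from the reactant at its lowest located minimum, by 0.4 kcal/mol: the two values count as about the same; both barriers are in electronic energy in the gas phase.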